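Six reacting atoms close the ring at the saddle point, and the ring in which the bonds change can be read straight off the reaction as drawn: `CC(=O)O/[CH:6]=[CH:8]/[CH:3]=[CH2:2].C[C:5](c1ccccc1)=[S:4]>>CC(=O)O[C@H:6]1[CH:8]=[CH:3][CH2:2][S:4][C@:5]1(C)c1ccccc1`.

As drawn, from left to right, this step is a hetero-Diels-Alder reaction of a diene with a thiocarbonyl compound.

The chain of `[CH2:2]=[CH:3]/[CH:8]=[CH:6]/OC(C)=O` runs C2, C3, C8, C6, with the acetoxy group on C6 at one end and a methylene end at C2. In `C[C:5](=[S:4])c1ccccc1` the carbon C5 carries a methyl group and a phenyl group and is double-bonded to S4. Two bonds form: C6-C5 and C2-S4. C5-S4 drops to a single bond. C6-C8 and C3-C2 also drop to single bonds, and C8-C3 rises to a double bond. In `CC(=O)O[C@H:6]1[CH:8]=[CH:3][CH2:2][S:4][C@:5]1(C)c1ccccc1` the atoms S4, C5, C6, C8, C3 and C2 make a six-membered ring, with sulfur bonded to C2 and C5, and with C5 holding methyl, phenyl, sulfur and C6.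

The saddle point is exo. It and the minima on both sides were optimised at B3LYP-D3(BJ)/def2-SVP in gas phase. The other two levels, B3LYP/6-31G(d) and B3LYP-D3(BJ)/def2-TZVP, are single points on those structures. Questions for this one saddle point: how high is the barrier at each of the three levels, what reaction energy does each level give, and how large is the shift from the geometry's own level to each single point?

One convention before any energy: what follows is electronic energy at B3LYP-D3(BJ)/def2-SVP in the gas phase, with each barrier counted from the separated molecules, wherever nothing else is named.

Start from the optimised saddle point, which has a barrier that comes to 3.2 kcal/mol above the separated molecules, in electronic energy at B3LYP-D3(BJ)/def2-SVP in the gas phase. The first single point on that structure gives a barrier that comes to 20.3 kcal/mol above the separated molecules, in electronic energy at B3LYP/6-31G(d)//B3LYP-D3(BJ)/def2-SVP in the gas phase. The second single point gives a barrier that comes to 7.6 kcal/mol above the separated molecules, in electronic energy at B3LYP-D3(BJ)/def2-TZVP//B3LYP-D3(BJ)/def2-SVP in the gas phase.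

Now the two ends of the step, the separate reactants on one side and the ring product on the other. The optimised minima give a -32.4 kcal/mol reaction energy between the separate, relaxed molecules of the two sides, in electronic energy at B3LYP-D3(BJ)/def2-SVP in the gas phase. The first single point on those minima gives a -18.3 kcal/mol reaction energy between the separate, relaxed molecules of the two sides, in electronic energy at B3LYP/6-31G(d)//B3LYP-D3(BJ)/def2-SVP in the gas phase. The second gives a -26.9 kcal/mol reaction energy between the separate, relaxed molecules of the two sides, in electronic energy at B3LYP-D3(BJ)/def2-TZVP//B3LYP-D3(BJ)/def2-SVP in the gas phase.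

Now the shifts in the barrier, taken against the geometry's own level and in the same order. For the first single point, from B3LYP-D3(BJ)/def2-SVP to B3LYP/6-31G(d)//B3LYP-D3(BJ)/def2-SVP the barrier, counted from the separated molecules, rises by 17.1 kcal/mol; both barriers are in electronic energy in the gas phase. For the second, from B3LYP-D3(BJ)/def2-SVP to B3LYP-D3(BJ)/def2-TZVP//B3LYP-D3(BJ)/def2-SVP the barrier, counted from the separated molecules, rises by 4.4 kcal/mol; both barriers are in electronic energy in the gas phase. Outside that comparison, ωB97M-V/def2-TZVP, which benchmarks usually find more accurate, gives this step a barrier of 9.9 kcal/mol and a reaction energy of -37.5 kcal/mol on the same geometries.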